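`CC(=O)O[C:6]([CH:7]=[CH2:2])=[CH2:5].O=C[C:4](Cl)=[CH2:8]`

Start with the ring, class: six atoms, C2, C7, C6, C5, C4 and C8, and every bond that changes lies in it. The diene `[CH2:2]=[CH:7][C:6](=[CH2:5])OC(C)=O` brings C2, C7, C6 and C5, with the acetoxy group on C6. The other partner, `[CH2:8]=[C:4](Cl)C=O`, brings C4 and C8; C4 carries the chlorine and the aldehyde group. You can read the rest off the drawings. C2-C8 forms and C5-C4 forms. C7-C6 rises to a double bond, while C2-C7, C6-C5 and C8-C4 each drop to a single bond. The product is `CC(=O)OC1=CCC[C@@](Cl)(C=O)C1`, and the calculation locates an endo saddle point with the diene s-cis.

Now, how high is the barrier? You have to ask a second question at once: which kind of energy do you mean? One saddle point answers with several numbers, and each of them is correct. Fix the convention: barriers are counted from the separated molecules; unless something else is named they are given in electronic energy, in the gas phase, at ωB97M-V/def2-TZVP//B3LYP-D3(BJ)/def2-SVP.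

In that convention the saddle point stands for a barrier of 14.3 kcal/mol in electronic energy above the separated molecules at ωB97M-V/def2-TZVP//B3LYP-D3(BJ)/def2-SVP in the gas phase. What does the vibrational ground level do to it? Here going from electronic energy to electronic energy with zero-point energy at B3LYP-D3(BJ)/def2-SVP in the gas phase raises the barrier, counted from the separated molecules, by 1.8 kcal/mol. The thermal step brings you to a barrier of 15.3 kcal/mol in enthalpy above the separated molecules at ωB97M-V/def2-TZVP//B3LYP-D3(BJ)/def2-SVP in the gas phase.

What about free energy, the quantity you need for a rate? For this pair of molecules the computed answer is a barrier of 30.4 kcal/mol in free energy (harmonic, 1 atm) above the separated molecules at ωB97M-V/def2-TZVP//B3LYP-D3(BJ)/def2-SVP in the gas phase. As a shift, going from electronic energy to free energy (harmonic, 1 atm) at B3LYP-D3(BJ)/def2-SVP in the gas phase raises the barrier, counted from the separated molecules, by 16.1 kcal/mol.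

Do the soft vibrations matter? Treat them the other way and you obtain a barrier of 30.7 kcal/mol in free energy (low modes after Grimme, 1 atm) above the separated molecules at ωB97M-V/def2-TZVP//B3LYP-D3(BJ)/def2-SVP in the gas phase.

One choice remains, the standard state. For dissolved species the standard state of a free energy is a fixed concentration of one mole per litre for every solute, in place of a fixed pressure. With the harmonic treatment this reference yields a barrier of 28.5 kcal/mol in free energy (harmonic, 1 M) above the separated molecules at ωB97M-V/def2-TZVP//B3LYP-D3(BJ)/def2-SVP in the gas phase. With the soft modes corrected as well, the same saddle point reads as a barrier of 28.8 kcal/mol in free energy (low modes after Grimme, 1 M) above the separated molecules at ωB97M-V/def2-TZVP//B3LYP-D3(BJ)/def2-SVP in the gas phase.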